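`CO[C:6](=[CH2:7])[O:5][CH2:2][C:8](C(=O)C(F)(F)F)=[CH2:3]>>CO[C:6]([CH2:7][CH2:3][C:8](C(=O)C(F)(F)F)=[CH2:2])=[O:5]`

`CO[C:6](=[CH2:7])[O:5][CH2:2][C:8](C(=O)N(C)C)=[CH2:3]>>CO[C:6]([CH2:7][CH2:3][C:8](C(=O)N(C)C)=[CH2:2])=[O:5]`

Each of the two reactions drawn here, read from left to right, is a Claisen-type [3,3]-sigmatropic rearrangement of an allyl vinyl or allyl aryl ether, sulfide or amine.

What stays the same in both reactions is the skeleton that reacts. Each starting material is an allyl vinyl ether: O5 links C6 to C2, C6 carries a methoxy group and a double bond to the methylene end C7, and C2 is joined to C8, which carries a double bond to the methylene end C3. Across the six atoms C7, C6, O5, C2, C8 and C3, one new bond forms, C7-C3, and one breaks, O5-C2. The double bonds shift with them: C7-C6 drops to a single bond, C6-O5 rises to a double bond, C8-C3 drops to a single bond and C2-C8 rises to a double bond.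

The one change lies on C8. In the trifluoroacetyl member, C8 carries a ketone carbonyl with a trifluoromethyl group on it; in the dimethylcarbamoyl member, it carries an amide carbonyl with a dimethylamino nitrogen. This group stands directly on a reacting atom: C8 is the middle carbon of the allyl part, bonded to both C3 and C2.

Each product is a methyl ester, with C6 as its carbonyl carbon and O5 as its carbonyl oxygen. Its chain runs through C7 and C3 to C8, where C2 is now a methylene end. The trifluoroacetyl member gives a trifluoromethyl ketone, the dimethylcarbamoyl member a dimethylamide.

The kind of energy and the level stay the same throughout: electronic energy, at B3LYP-D3(BJ)/def2-SVP; a gap is called only where it is larger than 1.0 kcal/mol; a barrier means, for both members, the height above the reactant at its lowest located minimum; no structure is optimised anew in the solvent model: the geometries are the gas-phase ones.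

In the gas phase, the trifluoroacetyl member has a barrier of 14.6 kcal/mol and the dimethylcarbamoyl member one of 18.0 kcal/mol: the trifluoroacetyl member has the lower barrier, by 3.4 kcal/mol.

The barriers in a conductor-like polarizable continuum model of acetonitrile are 12.4 kcal/mol for the trifluoroacetyl member and 17.8 kcal/mol for the dimethylcarbamoyl member, a gap of 5.4 kcal/mol with the trifluoroacetyl member as the lower.

Set against the gas phase, the conductor-like model of acetonitrile moves the trifluoroacetyl member's barrier by -2.2 kcal/mol and the dimethylcarbamoyl member's by -0.2 kcal/mol: the gap (the dimethylcarbamoyl member's barrier less the trifluoroacetyl member's) goes from +3.4 kcal/mol to +5.4 kcal/mol and so moves by 2.0 kcal/mol.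

Among 1,479 counted pairs that 1,517 reactions of the class form, a gap moves by 0.4 kcal/mol in the median where a barrier moves by 1.3 kcal/mol (sizes alone), and by 1.0 kcal/mol or less in eight pairs of ten; the order that is called in the gas phase, in 855 pairs, stands in the conductor-like model of acetonitrile in 730, is turned round in 1 and is too close to call in 124; the count takes in this pair too.

When a further pair of the class is taken up, the gap in the conductor-like model of acetonitrile is usually found within 1.0 kcal/mol of the gap in the gas phase; against a gap's 0.4 kcal/mol, a barrier's own median move is 1.3 kcal/mol: twice as much or more; none of these numbers says how accurate the continuum model is.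

This pair's gap moves by 2.0 kcal/mol, beyond the allowance of 1.0 kcal/mol; and the order stands: the lower barrier is the trifluoroacetyl member's in the gas phase and in the conductor-like model of acetonitrile.

How often such an estimate holds was counted on some computed cases of the class; for further cases it may hold less often.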